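`N#Cc1cccc(/[CH:1]=[CH:7]\[CH:4]=[CH:6]/[CH:8]=[CH2:9])c1>>N#Cc1cccc([C@@H:1]2[CH2:9][CH:8]=[CH:6][CH:4]=[CH:7]2)c1`

`CNC(=O)/[CH:1]=[CH:7]\[CH:4]=[CH:6]/[CH:8]=[CH2:9]>>CNC(=O)[C@@H:1]1[CH2:9][CH:8]=[CH:6][CH:4]=[CH:7]1`

Taken from left to right as drawn, the one reaction is a 6 pi electrocyclic ring closure and so is the other.

The single change between the two structures is the group on C1: a 3-cyanophenyl group in the 3-cyanophenyl member, a methylcarbamoyl group in the methylcarbamoyl member. On the left-hand side of each reaction stands an open chain of six carbons with three double bonds, running from C1 through C7, C4, C6 and C8 to the methylene end C9. On the right-hand side of each reaction stands a six-membered carbon ring with two double bonds and one substituent. For both members, C9-C1 is a new bond, and it closes the ring. C7-C1, C6-C4 and C9-C8 each drop to a single bond. C8-C6 and C4-C7 each rise to a double bond. The changed group sits directly on C1, an atom whose bonds change, on both sides: C1 is a doubly bonded chain end on the left and a ring carbon bonded to C7 and C9 on the right. In the 3-cyanophenyl member a benzene ring carbon is bonded to C1, and the cyano group stands meta to that bond. In the methylcarbamoyl member the carbonyl carbon is bonded to C1, and it carries the nitrogen with its methyl group.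

Which member has the lower, that is the more negative, reaction energy is said only for differences above 1.0 kcal/mol; a reaction energy is, for both members, the difference between the reactant and the product, each at its lowest located minimum, left-hand side subtracted from right-hand side; the structures of reactants and products were optimised once, at B3LYP-D3(BJ)/def2-SVP, and both levels use them; only the level changes; the reaction energies stay electronic and in the gas phase.

The reaction energies at B3LYP/def2-SVP are -10.2 kcal/mol (the 3-cyanophenyl member) and -11.6 kcal/mol (the methylcarbamoyl member), so that the methylcarbamoyl member lies 1.4 kcal/mol lower.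

At B3LYP-D3(BJ)/def2-SVP, -13.8 kcal/mol is computed as the reaction energy of the 3-cyanophenyl member, -15.2 kcal/mol as that of the methylcarbamoyl member: a difference of 1.4 kcal/mol, and the methylcarbamoyl member lies lower.

Subtracting the 3-cyanophenyl member's reaction energy from the methylcarbamoyl member's gives the energy of a formal exchange: the methylcarbamoyl member's reaction forwards, the 3-cyanophenyl member's backwards.

From B3LYP/def2-SVP to B3LYP-D3(BJ)/def2-SVP, -3.6 kcal/mol is the shift of the 3-cyanophenyl member's reaction energy and -3.6 kcal/mol that of the methylcarbamoyl member's: the difference stays at -1.4 kcal/mol, the same to the tenth.

In this class, where 108 pairs of 88 reactions are counted, 0.4 kcal/mol is the median size of a difference's change, 1.0 kcal/mol that of a reaction energy's shift; in eight pairs out of ten the change is 1.0 kcal/mol or less; of 78 pairs with a lower member at B3LYP/def2-SVP, that member is still the lower at B3LYP-D3(BJ)/def2-SVP in 75, the other one in none, and the call is too close in 3; this pair is part of that count.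

If the pair is a new one of this class, take the difference at B3LYP-D3(BJ)/def2-SVP to be its value at B3LYP/def2-SVP: within 1.0 kcal/mol of that value eight times out of ten; the lower member stays the lower in 75 of 78 pairs that can be ranked; single reaction energies are shifted at least twice as much, 1.0 kcal/mol against 0.4 kcal/mol in the median; the 1.0 kcal/mol reflects how the differences scatter, not how accurate either level is.

In this pair the difference is the same to the tenth at both settings, within the rule's 1.0 kcal/mol; the ranking is the same both times: the methylcarbamoyl member lies lower at B3LYP/def2-SVP and at B3LYP-D3(BJ)/def2-SVP.

How often such an estimate holds was counted on some computed cases of the class; for further cases it may hold less often.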